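Take a good look at this step, as drawn, because we will reason from it: `c1c2c(c(=O)c(co2)/C=N/c2cc3ccccc3[cH:5][c:2]2[O:8][CH2:6][CH:4]=[CH2:9])ccc1>>O=c1c(coc2c1cccc2)/C=N/C1[C:2](=[O:8])[C@@H:5]([CH2:9][CH:4]=[CH2:6])c2c(C=1)cccc2`. The forecaster reasoned at once that C5 would matter most, as the alpha position of a naphthyl ether. This is the Claisen rearrangement of an allyl aryl ether. What can you read off the drawing yourself? In the reactant, the allyl group hangs on O8 through C6, and C5 is a ring carbon carrying a hydrogen, right next to C2. In the product, the allyl group sits on C5 through C9, and C6 has become the methylene end of the new terminal double bond. So C9-C5 forms and C6-O8 breaks. Around them, O8-C2 turns into a double bond and C4-C6 becomes a double bond, while C2-C5 and C9-C4 each drop to a single bond.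

How high should the barrier be? The forecaster argued that C2-C5 would have strong double-bond character. It reasoned that the second benzo ring would stay intact, so the cost of dearomatising should be smaller than for a simple phenyl allyl ether. The forecaster judged the imine group on the neighbouring carbon to be a mild perturbation. It concluded that the barrier should sit somewhat below that of the phenyl parent.

And what should the transition state look like? The forecaster pictured a somewhat dissociative structure. It expected cleavage of C6-O8 to be further along than formation of C9-C5. It expected C6-O8 to be clearly stretched. It expected C9-C5 to be long, and longer than C6-O8.

Now you can turn to the calculation. The neural network potential OrbMol v2 gave both energies and geometries. One convention for all the energies you will meet: the measure is gas-phase electronic energy, from the minimum at the start of the path.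

So how high is the climb? This step has a barrier that comes to 32.4 kcal/mol. The blind forecast of 32.0 kcal/mol for the barrier lies 0.4 kcal/mol under the calculated value. Next to that barrier, the calculation sets a reaction energy of -2.1 kcal/mol from the first minimum to the last. One initial conformer lies behind the barrier.

How far has each bond changed at the saddle point? GFN2-xTB provided the bond orders, of Wiberg's kind. The two bonds that are drawn as forming and breaking come out with a bond order of 0.35 for C9-C5 at the saddle and a bond order of 0.40 for C6-O8. In the ring, you find a bond order of 1.27 for C2-C5 and, just outside it, a bond order of 1.40 for O8-C2. In the allyl chain, you find a bond order of 1.42 for C4-C6 and a bond order of 1.49 for C9-C4.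

What about the lengths? The breaking bond comes first, and the reactant shows C6-O8 at 1.43 Å at the start of the path. The saddle point shows C6-O8 of length 1.96 Å in the transition structure. The guess of 2.10 Å for C6-O8 is 0.14 Å longer than the calculated value. Now for the new bond: the product has C9-C5 at 1.56 Å in the path's last minimum. The computed saddle point has a C9-C5 distance of 2.16 Å at the saddle point. The guess of 2.35 Å for C9-C5 is 0.19 Å longer than the calculated value. The potential was built to copy ωB97M-V with def2-TZVPD. The energy of the saddle point was lowered by three tenths of a kcal/mol, to agree with DFT on related steps.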